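We begin at the reactant end of the path, where every bond stands as drawn on the left of this reaction: `CC(C)[C:5](=[CH2:9])[CH2:1][B-:6](F)(F)[N+:3](C)=[CH2:4]>>CC(C)[C:5]([CH2:9][CH2:4][N:3](C)[B:6](F)F)=[CH2:1]`. The step drawn here, read from left to right, is a transfer of the allyl group from boron to the imine carbon within the adduct of an allylborane with an imine, over a ring of six, giving an aminoborane.

Let us read the left side atom by atom. B6 carries two fluorines, the carbon C1 and the nitrogen N3, and it bears the formal negative charge. N3 carries a methyl group and the formal positive charge, and it is double-bonded to the methylene carbon C4. C1 is joined to C5, C5 carries the isopropyl group, and C5 is double-bonded to the methylene end C9. If we walk from C9 through C5, C1, B6 and N3 to C4, we pass six atoms, and the two ends of that chain are joined to nothing in common.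

Now the right side. C9-C4 is a new bond and C1-B6 is lost, so one bond forms and one breaks. C5-C1 rises to a double bond, C9-C5 drops to a single bond, and N3-C4 drops to a single bond. C1 is now a methylene end on C5, N3 keeps its methyl group, B6 keeps its two fluorines, and both formal charges are gone.

We need our conventions on the board. Energies are given in electronic energy at B3LYP-D3(BJ)/def2-SVP in the gas phase and a barrier is counted from the minimum at the reactant end of the path, unless something else is named. The charges are IAO charges and the bond orders are of Wiberg's kind, in the IAO basis.

We keep our eyes on the pair C9 and C4, and on the pair C1 and B6. Once 23% of the stretch of the path in which the bonds change lies behind, the electronic energy at B3LYP-D3(BJ)/def2-SVP in the gas phase has come to 7.1 kcal/mol above the minimum at the reactant end of the path; C9-C4 measures 2.44 Å (bond order 0.17), C1-B6 measures 1.71 Å (0.77).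

Where does the transition state lie? The transition state comes at 46% of the stretch of the path in which the bonds change. Judged by how far the bond changes have come at the transition state, 41% on average (under 40% early, over 60% late), the transition state is central; the per cent of the stretch says where it lies on the way, which is another measure. The six reacting atoms form a ring there, and its shape is a boat.

How high is that saddle point? The calculation finds a 10.8 kcal/mol barrier above the minimum at the reactant end of the path, in electronic energy at B3LYP-D3(BJ)/def2-SVP in the gas phase. Beside it stands a 14.7 kcal/mol barrier above the minimum at the reactant end of the path, in electronic energy at ωB97M-V/def2-TZVP//B3LYP-D3(BJ)/def2-SVP in the gas phase. The path has a single stage.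

We look again at C9-C4 and C1-B6. Once 50% of the stretch of the path in which the bonds change lies behind, the electronic energy at B3LYP-D3(BJ)/def2-SVP in the gas phase has come to 10.6 kcal/mol above the minimum at the reactant end of the path; C9-C4 measures 2.03 Å (bond order 0.53), C1-B6 measures 1.90 Å (0.52).

The point at 50% of that stretch is not the path's end: its energy stands 34.1 kcal/mol above the minimum at the product end of the path. The calculation gives a reaction energy of -23.5 kcal/mol between the minima at the two ends of the path, in electronic energy at B3LYP-D3(BJ)/def2-SVP in the gas phase.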